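`CCC(=O)C[CH2:3][C:2](C)(C)[Se@@:8](C)=[O:5]>>CCC(=O)C[CH:3]=[C:2](C)C.C[Se:8][OH:5]`

`C[Se@@:8](=[O:5])[C:2](C)(C)[CH2:3]CC(F)F>>C[Se:8][OH:5].C[C:2](C)=[CH:3]CC(F)F`

Each of the two reactions drawn here, read from left to right, is a selenoxide syn elimination.

The propanoyl member and the difluoromethyl member differ at one place in the chain: where the propanoyl member carries a propanoyl group, the difluoromethyl member carries a difluoromethyl group. The rest of the two reactants is drawn alike. Each is a selenoxide in which Se8 bears a methyl group, the oxygen O5 and the tertiary carbon C2. C2 also carries two methyl groups and is bonded to C3, a methylene carbon that holds the hydrogen H3. In both reactions the same bonds change: H3-O5 forms, H3-C3 breaks, C2-Se8 breaks, Se8-O5 drops to a single bond, and C3-C2 rises to a double bond. The varied group sits on a methylene carbon bonded to C3, so one carbon stands between it and the nearest reacting atom. Each reaction gives two products. One is an alkene with two methyl groups on C2 and, on C3, the methylene carbon with its varied group; in the propanoyl member this product is a ketone. The other, the same in both members, is a selenium compound in which Se8 holds the methyl group and a hydroxyl group made of O5 and the former H3.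

The zero of both barriers is the reactant at its lowest located minimum; two barriers that lie 1.0 kcal/mol or less apart count as too close to call; no structure is optimised anew for either level: the geometries are those of B3LYP-D3(BJ)/def2-SVP; all barriers here are electronic energies in the gas phase. The barriers at B3LYP-D3(BJ)/def2-SVP are 18.6 kcal/mol for the propanoyl member and 17.1 kcal/mol for the difluoromethyl member; the difluoromethyl member's is the lower by 1.5 kcal/mol. At ωB97M-V/def2-TZVP, the propanoyl member has a barrier of 24.4 kcal/mol and the difluoromethyl member one of 23.7 kcal/mol; the gap, 0.7 kcal/mol, is too close to call. Set against B3LYP-D3(BJ)/def2-SVP, ωB97M-V/def2-TZVP moves the propanoyl member's barrier by +5.8 kcal/mol and the difluoromethyl member's by +6.6 kcal/mol: the gap (the difluoromethyl member's barrier less the propanoyl member's) goes from -1.5 kcal/mol to -0.7 kcal/mol and so moves by 0.8 kcal/mol. For the 76 pairs counted in this class, which 74 reactions make up, the same change of level moves a barrier by 7.8 kcal/mol in the median and a pair's gap by 0.9 kcal/mol, sizes without sign; eight of ten gaps move by 1.8 kcal/mol or less; the order that is called at B3LYP-D3(BJ)/def2-SVP, in 50 pairs, stands at ωB97M-V/def2-TZVP in 39, is turned round in none and is too close to call in 11; the class's count takes in this pair too. With a further pair of the class in view, the gap at ωB97M-V/def2-TZVP is usually found within 1.8 kcal/mol of the gap at B3LYP-D3(BJ)/def2-SVP; a single barrier is another matter: its median move, 7.8 kcal/mol, is at least twice the gap's, 0.9 kcal/mol; none of these numbers says how accurate either level is. Worked on this pair: a move of 0.8 kcal/mol, within the allowance of 1.8 kcal/mol; and the order that is called at B3LYP-D3(BJ)/def2-SVP cannot be called at ωB97M-V/def2-TZVP.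

How often such an estimate holds was counted on some computed cases of the class; for further cases it may hold less often.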